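How high is the barrier in the step on our board? Here it is as drawn: `C[C@@]1(N=C(SCC1)N)c1c(cc(F)c(C[N:3](CCC[CH2:7][Br:1])CCC(F)(F)F)c1)F>>C(c1cc([C@]2(N=C(N)SCC2)C)c(F)cc1F)[N+:3]1(CCC(F)(F)F)CCC[CH2:7]1.[Br-:1]`. In kind, the step is a displacement of bromide by an amine of the same chain, which closes a ring.

Let us read the drawing slowly. Two bonds change: N3-C7 forms and C7-Br1 breaks. N3 is neutral in the reactant and bears a formal positive charge in the product, and Br1 appears as bromide. The ring in the product has five members. What sits on the reacting atoms? N3 carries three carbon groups: a methylene joined to a difluorinated benzene ring, a chain capped by a trifluoromethyl group, and the four-carbon chain whose terminal methylene is C7. C7 itself bears two hydrogens, Br1 and its neighbour in the chain. A second ring, with a sulfur in it, is attached to the benzene ring as well.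

How long is the bond that has to go? The calculation shows a C7-Br1 separation of 1.96 Å at the reactant end of the path. Now we draw the saddle point between the two sides, and we ask how close N3 comes to C7 there and how long the bond to Br1 has grown. The optimised structure shows N3-C7 of length 2.05 Å and C7-Br1 at 2.53 Å in the transition structure. One convention before we go on: GFN2-xTB yielded the bond orders, of Wiberg's kind. How much bonding does C7 share with each neighbour at this point? C7 shows an N3-C7 bond order of 0.32 at the saddle point and a C7-Br1 bond order of 0.55. The optimised ring gives N3-C7 at 1.53 Å at the path's end.

For the energies we now need, values are gas-phase electronic energy, measured from the reactant-side minimum, save where noted. The origin of both geometries and energies is OrbMol v2 (a neural network potential). We come back to our opening question, and the calculation returns a barrier of 24.4 kcal/mol. And where does the step finish? The computed balance is a reaction energy of -0.1 kcal/mol, from start to end of the path, the products lying together as an ion pair. The barrier comes from one initial conformer. The potential approximates ωB97M-V in def2-TZVPD.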